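Three bonds change as drawn in `[H]/N=C1/C[CH2:3][O:5]1>>[H][H].[H]/N=C1/C[C-:3]=[O+:5]1`. The reactant is a four-membered ring of one oxygen and three carbons, one of which carries an exocyclic imine group; the methylene group next to the ring oxygen gives up both hydrogens as dihydrogen. H3a-H3b forms, C3-H3a breaks and C3-H3b breaks. The ring is kept, with formal charges drawn on the carbon and on the oxygen. In the calculation, where the path ends, the product molecules lie side by side in one complex.

The Wiberg bond orders (IAO basis, at B3LYP-D3(BJ)/def2-SVP) of the bonds that change, each at the reactant end of the path, at the transition state and at the product end: H3a-H3b 0.00, 0.39, 0.98; C3-H3a 0.95, 0.50, 0.01; C3-H3b 0.95, 0.56, 0.02; C3-O5 0.92, 1.14, 1.37. The transition state has a single imaginary frequency of 897i cm-1; of the stretching of the three forming and breaking bonds in that mode C3-H3a makes up the largest share, 43%.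

Again reactant end, transition state, product end of the path: the named atoms' IAO charges, at B3LYP-D3(BJ)/def2-SVP, in e: O5 -0.38, -0.30, -0.25; C3 -0.03, -0.01, 0.02; H3a 0.14, -0.05, -0.02; H3b 0.14, 0.15, 0.01. H3a is one of the two hydrogens of the ring methylene group, bonded to C3 in the reactant and to H3b in the dihydrogen; among the named atoms H3a has become more negative by 0.19 e on the way to the transition state, more than any other. About half of the shift in charge on the named atoms is done by the transition state. Reactant end of the path, transition state, product end: in that order, the sum of the Wiberg orders of the changing bonds that end at one atom: H3a (H3a-H3b and C3-H3a): 0.95, 0.89, 0.99, the transition state's neither the lowest nor the highest of the three by as much as 0.10. For the release of dihydrogen from the methylene carbon C3 the calculation gives a barrier in electronic energy above the minimum at the reactant end of the path at ωB97M-V/def2-TZVP//B3LYP-D3(BJ)/def2-SVP in the gas phase that comes to 98.3 kcal/mol.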